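Which bonds change in the step `CC(C)O[CH2:9][CH2:1][S@@:5](C)=[O:4]>>CC(C)O[CH:9]=[CH2:1].C[S:5][OH:4]`, and what can be said of its barrier?

In the reactant `CC(C)O[CH2:9][CH2:1][S@@:5](C)=[O:4]` a two-carbon chain links an ether oxygen to a sulfur atom. C9 bears the isopropoxy group, H9 and one further hydrogen; C1, its neighbour, bears two hydrogens and S5. Besides C1, S5 bears a methyl group and O4, and it is drawn as a stereocentre. As drawn, from left to right, this step is a sulfoxide syn elimination.

The drawn reaction has one reactant and two products, and every atom in them is free of formal charge. Read along the reactant, the reacting atoms lie in the sequence H9, C9, C1, S5, O4, and the two ends of that sequence are the partners of the new single bond. The H9-C9 bond breaks, the C1-S5 bond breaks, and the H9-O4 bond forms. The C9-C1 bond rises to a double bond, and the S5-O4 bond drops to a single bond. The isopropoxy group stays on C9, and the methyl group and O4 stay on S5. The products are `[CH2:1]=[CH:9]OC(C)C`, in which the new double bond joins C9 and C1, with one hydrogen on C9 and two on C1, and `C[S:5][OH:4]`, in which O4 now bears the former H9 and S5 bears just the methyl group and O4.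

Both barriers are electronic energies in the gas phase, counted from the reactant at its lowest located minimum, on geometries from B3LYP-D3(BJ)/def2-SVP. From B3LYP/def2-SVP to B3LYP-D3(BJ)/def2-SVP this step's barrier goes from 27.0 kcal/mol to 27.3 kcal/mol: by +0.3 kcal/mol. Over 60 steps of the class, computed alike, that change has a median of +0.7 kcal/mol; its middle eight tenths run from -0.4 kcal/mol to +1.4 kcal/mol: this step lies inside that span. In eight of ten or more of these steps the class's median, added to the barrier at B3LYP/def2-SVP, gave the barrier at B3LYP-D3(BJ)/def2-SVP to within 1.1 kcal/mol: on a next step of the class computed alike allow for that much. For this step the sum is 27.7 kcal/mol and the barrier at B3LYP-D3(BJ)/def2-SVP 27.3 kcal/mol: 0.4 kcal/mol apart, within the allowance; with nothing added the two barriers lie 0.3 kcal/mol apart; this step is itself among the 60 steps counted. This step's barrier is better taken from ωB97M-V/def2-TZVP, which on the same geometries gives 40.1 kcal/mol.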